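`C[C@H:2]1[CH:9]=[C:6](c2cccc(Cl)c2)[CH2:4][N:1]=[N:3]1`

We begin with what the drawing gives us. The reactant is a six-membered ring. C2 carries a methyl group and a hydrogen, and it is bonded to N3. C4 is a plain methylene, and it is bonded to N1. Next to C4 stands C6, which carries the chlorophenyl ring, and C6 is joined by a double bond to C9. C9 has one hydrogen and links back to C2. Across the ring, N1 and N3 are joined by a double bond. So the two nitrogens are held in the ring by two carbons of quite different substitution: a methyl-bearing carbon on one side and a methylene on the other.

We write the whole step on the board: `C[C@H:2]1[CH:9]=[C:6](c2cccc(Cl)c2)[CH2:4][N:1]=[N:3]1>>C/[CH:2]=[CH:9]/[C:6](c1cccc(Cl)c1)=[CH2:4].[N:1]#[N:3]`.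

As drawn, from left to right, this step is a retro-Diels-Alder loss of dinitrogen from a 3,6-dihydropyridazine to a diene.

Now we mark up the bonds. Two bonds break, C2-N3 and C4-N1. C2-C9 rises to a double bond, C6-C4 rises to a double bond, and C9-C6 drops to a single bond. N1-N3 becomes the triple bond of dinitrogen.

Before any energy goes on the board, we ask what someone holding only these structures might have thought, and we have a forecaster's reasoning to hand. The forecaster reasoned that six electrons would shift around the ring with no intermediate, so it expected a path of one stage. The forecaster argued that the step should be strongly downhill, since a nitrogen-nitrogen triple bond and a conjugated diene would both be gained. The forecaster concluded that such a step should pass an early transition state resembling the reactant. The forecaster judged a ring of this kind fragile, and it expected a barrier below that of an all-carbon ring.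

The two breaking bonds were a separate question. The forecaster reasoned that the methyl group on C2 would stabilise the loosening bond directly. The forecaster thought the aryl group near C4 would count only once the diene was nearly formed. So the forecaster expected C2-N3 to stretch further and earlier than C4-N1.

Now we walk the path from the reactant end, and we need our conventions on the board. Unless something else is named, an energy here is an electronic energy at B3LYP-D3(BJ)/def2-SVP in the gas phase, and a barrier is counted from the minimum at the reactant end of the path. By bond order is meant the Wiberg bond order in the IAO basis, by charge the IAO charge.

Where is the top of the climb? The transition state lies at 28% of the stretch of the path in which the bonds change. The blind forecast that the transition state would be early holds: judged by how far the bond changes have come, the transition state is early.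

How high is that top? The climb comes out as a barrier of 9.0 kcal/mol in electronic energy above the minimum at the reactant end of the path at B3LYP-D3(BJ)/def2-SVP in the gas phase. Beside it stands a barrier of 12.3 kcal/mol in electronic energy above the minimum at the reactant end of the path at ωB97M-V/def2-TZVP//B3LYP-D3(BJ)/def2-SVP in the gas phase. Concerning the height of the climb, the blind forecast of 27.0 kcal/mol for the barrier in electronic energy above the minimum at the reactant end of the path at B3LYP-D3(BJ)/def2-SVP in the gas phase lies 18.0 kcal/mol over the calculated value.

We go on past the saddle point and keep our eyes on the two carbon-nitrogen bonds, the ones that must break for dinitrogen to leave. At 52% of the stretch of the path in which the bonds change the electronic energy at B3LYP-D3(BJ)/def2-SVP in the gas phase is 0.4 kcal/mol above the minimum at the reactant end of the path, with C2-N3 at 2.12 Å (bond order 0.23), C4-N1 at 2.03 Å (0.29).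

Do the two bonds change together or one after the other? C2-N3 reaches half of its change at 32% of the stretch of the path in which the bonds change, and C4-N1 reaches half of its change at 38% of that stretch. As for the sequence, the blind forecast that C2-N3 would change before C4-N1 along the path has the numbers leaning in its favour: they put C2-N3 ahead, though not by enough on every measure for a firm call.

How many stages does the path have? The forecast that the path would run in one stage holds: the path runs in one stage.

One more look at the two bonds, out towards the close of the stretch. At 99% of the stretch of the path in which the bonds change the electronic energy at B3LYP-D3(BJ)/def2-SVP in the gas phase is 21.6 kcal/mol below the minimum at the reactant end of the path, with C2-N3 at 2.51 Å (bond order 0.05), C4-N1 at 2.54 Å (0.05).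

At 99% of that stretch the path is not yet at its end: the energy there lies 9.6 kcal/mol above the minimum at the product end of the path. The calculation finds a reaction energy in electronic energy between the minima at the two ends of the path at B3LYP-D3(BJ)/def2-SVP in the gas phase that comes to -31.2 kcal/mol.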